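Student: When this molecule loses its dinitrogen, what happens to the bonds, and how high is the climb?

Tutor: Start with the bonds that have to be made and broken in `COC(=O)C[C@H:2](C(C)C)[C:7](=O)[N:4]=[N+:5]=[N-:6]>>COC(=O)C[C@H:2](C(C)C)[N:4]=[C:7]=O.[N:5]#[N:6]`: C2-N4 forms, C2-C7 breaks and N4-N5 breaks. Take the atoms one at a time. On the left, C2 carries a hydrogen, an isopropyl group and a methylene that leads on to the methyl ester, and its fourth bond goes to the carbonyl carbon C7. C7 holds its oxygen and N4, and N4 starts the chain of nitrogens through N5 to N6. On the right, C2 holds N4 in place of C7. C7 stands between N4 and its oxygen, joined to nothing else, and N5 and N6 have left as a molecule of their own, `[N:5]#[N:6]`. As drawn, C7-N4 rises to a double bond and N5-N6 rises to a triple bond.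

The step drawn here, read from left to right, is a Curtius rearrangement.

What the drawing leaves open is how the path runs: how high it climbs, where its transition state lies, and whether the bonds change together or one after the other. For that we turn to the calculation, and two conventions come with it. Unless something else is named, an energy here is an electronic energy at B3LYP-D3(BJ)/def2-SVP in the gas phase, and a barrier is counted from the minimum at the reactant end of the path. The bond orders are of Wiberg's kind, in the IAO basis. The path runs in one stage.

How high is the transition state above `COC(=O)C[C@@H](C(=O)N=[N+]=[N-])C(C)C`? The calculation gives a 33.8 kcal/mol barrier in electronic energy above the minimum at the reactant end of the path at B3LYP-D3(BJ)/def2-SVP in the gas phase. Beside that stands a 25.8 kcal/mol barrier in electronic energy above the minimum at the reactant end of the path at ωB97M-V/def2-TZVP//B3LYP-D3(BJ)/def2-SVP in the gas phase.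

Where along the way does the transition state lie? The transition state comes at 23% of the stretch of the path in which the bonds change. How far have the bond changes come there? Judged by how far the bond changes have come at the transition state, 34% on average (under 40% early, over 60% late), the transition state is early; the per cent of the stretch says where it lies on the way, which is another measure.

Do the bonds change together or one after the other? Along the path C2-N4 lags behind N4-N5, and along the path N4-N5 changes before C2-C7.

Now follow the path onward and watch the carbon C2, where C2-N4 forms and C2-C7 breaks. Keep N4 in view as well, the atom that parts from N5. 49% into the stretch of the path in which the bonds change, the electronic energy at B3LYP-D3(BJ)/def2-SVP in the gas phase stands at 19.3 kcal/mol above the minimum at the reactant end of the path; C2-N4 is 1.96 Å long (bond order 0.45), C2-C7 is 1.77 Å long (0.43), N4-N5 is 2.20 Å long (0.07).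

Then read C2-C7 once more, the bond that ties C2 to the carbonyl carbon C7. 98% into that stretch the energy stands at -25.9 kcal/mol; C2-N4 is 1.51 Å long (bond order 0.88), C2-C7 is 2.13 Å long (0.06), N4-N5 is 2.76 Å long (0.01).

The point at 98% of that stretch is not the path's end: its energy stands 21.1 kcal/mol above the minimum at the product end of the path. The step as a whole has a -47.0 kcal/mol reaction energy in electronic energy between the minima at the two ends of the path at B3LYP-D3(BJ)/def2-SVP in the gas phase. This step's reaction energy is better taken from ωB97M-V/def2-TZVP, which on the same geometries gives -54.8 kcal/mol.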